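Which groups sit on the reacting atoms of this step, `CC(=O)[N-:2][N+:7](C)=[CH2:5].C=CC[CH:3]=[CH2:1]>>C=CC[C@H:3]1[CH2:5][N:7](C)[N:2](C(C)=O)[CH2:1]1`?

As drawn, from left to right, this step is a 1,3-dipolar cycloaddition of an azomethine imine to an alkene.

The azomethine imine, `[CH2:5]=[N+:7](C)[N-:2]C(C)=O`, is a chain of three atoms: C5, N7 and N2. C5 is a methylene end, double-bonded to N7. N7, the middle atom, bears a methyl group and a formal positive charge. N2, the other end, bears an acetyl group and a formal negative charge.

What does the alkene bring? The molecule `C=CC[CH:3]=[CH2:1]` is an open chain with two terminal alkene units joined through one methylene group. One of these units reacts, the one made of C3 and C1. C1 is a bare methylene end with two hydrogens. C3 bears one hydrogen and the allyl group.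

Which end meets which? C5, the methylene end of the azomethine imine, meets C3, the alkene carbon with the allyl group. N2, the end with the acetyl group, meets C1, the alkene carbon with no substituent.

Which bonds change? C5-C3 forms, and N2-C1 forms. C5-N7 drops to a single bond, and C3-C1 drops to a single bond.

What is new in the product, `C=CC[C@H:3]1[CH2:5][N:7](C)[N:2](C(C)=O)[CH2:1]1`? It has a neutral five-membered ring of C1, C3, C5, N7 and N2. C3 is now a stereocentre, with the allyl group and one hydrogen outside the ring. N2 now bears C1 beside its acetyl group.

Measured from the separated molecules, the two barriers share one level, B3LYP-D3(BJ)/def2-SVP, which also gave geometries and harmonic frequencies; each gas counts as ideal, 1 atm, 298.15 K; in this class two molecules meet at the saddle point.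

Zero-point energy, thermal enthalpy and entropy all change on the way up; the first two changes, and minus the temperature times the third, make the electronic barrier a free energy of activation.

The electronic barrier of this step, 7.5 kcal/mol, becomes 21.1 kcal/mol in free energy: the correction amounts to +13.6 kcal/mol.

+12.9 kcal/mol is the entropy term by itself: where two molecules moved and turned freely, one unit does so at the saddle point, and the rest has become vibration.

101 steps of the class are counted: their median correction is +14.6 kcal/mol, and four of five run from +13.8 kcal/mol to +15.4 kcal/mol; this step's correction lies under that range.

The rule to carry over: electronic barrier plus 14.6 kcal/mol gives the barrier in free energy, within 0.8 kcal/mol for at least four in five counted steps.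

Here: 7.5 kcal/mol plus 14.6 kcal/mol makes 22.1 kcal/mol, against 21.1 kcal/mol computed: 1.0 kcal/mol apart, outside the margin.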